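Which bonds have to be made and broken in `C[Se@:2](=[O:8])[CH2:7]/[CH:9]=[CH:3]/C=O>>C[Se:2][O:8][C@H:3](C=O)[CH:9]=[CH2:7]`? C3-O8 has to form and C7-Se2 has to break. Read across the arrow, C9-C7 rises to a double bond, C3-C9 drops to a single bond and Se2-O8 drops to a single bond. The methyl group stays on Se2, and the aldehyde group stays on C3.

As drawn, from left to right, this step is a [2,3]-sigmatropic rearrangement of an allylic sulfoxide or selenoxide (the Mislow-Evans type).

Where does the geometry come from? The saddle point and the minima on both sides were optimised at B3LYP-D3(BJ)/def2-SVP in the gas phase, and every other level here is a single point on those geometries. At the saddle point the reacting atoms Se2, O8, C3, C9 and C7 form a ring of five atoms.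

How high is the barrier for this step? From here on, unless the sentence names something else, read every energy as electronic energy at B3LYP-D3(BJ)/def2-SVP in the gas phase and every barrier as measured from the minimum at the reactant end of the path. On these geometries the calculation arrives at an 8.7 kcal/mol barrier at B3LYP-D3(BJ)/def2-SVP in the gas phase, in electronic energy, above the minimum at the reactant end of the path.

What do the other levels give for this same saddle point? One single point yields a 9.7 kcal/mol barrier at B3LYP/def2-SVP//B3LYP-D3(BJ)/def2-SVP in the gas phase, in electronic energy, above the minimum at the reactant end of the path. A further one yields a 9.1 kcal/mol barrier at B3LYP-D3(BJ)/6-31G(d)//B3LYP-D3(BJ)/def2-SVP in the gas phase, in electronic energy, above the minimum at the reactant end of the path. The next calculation comes to a 10.0 kcal/mol barrier at B3LYP/6-31G(d)//B3LYP-D3(BJ)/def2-SVP in the gas phase, in electronic energy, above the minimum at the reactant end of the path. The remaining single point has a 14.3 kcal/mol barrier at M06-2X/6-31G(d)//B3LYP-D3(BJ)/def2-SVP in the gas phase, in electronic energy, above the minimum at the reactant end of the path.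

And what separates the two ends of the path? The optimised minima have a reaction energy of -11.8 kcal/mol at B3LYP-D3(BJ)/def2-SVP in the gas phase, in electronic energy, between the minima at the two ends of the path. The single points carry a reaction energy of -13.0 kcal/mol at B3LYP/def2-SVP//B3LYP-D3(BJ)/def2-SVP in the gas phase, in electronic energy, between the minima at the two ends of the path and a reaction energy of -11.0 kcal/mol at B3LYP-D3(BJ)/6-31G(d)//B3LYP-D3(BJ)/def2-SVP in the gas phase, in electronic energy, between the minima at the two ends of the path. Beside these stand a reaction energy of -12.1 kcal/mol at B3LYP/6-31G(d)//B3LYP-D3(BJ)/def2-SVP in the gas phase, in electronic energy, between the minima at the two ends of the path and a reaction energy of -17.8 kcal/mol at M06-2X/6-31G(d)//B3LYP-D3(BJ)/def2-SVP in the gas phase, in electronic energy, between the minima at the two ends of the path.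

How large is each shift of the barrier against the level of the geometry? For the dispersion term, at B3LYP-D3(BJ)/def2-SVP, in electronic energy, the D3(BJ) dispersion term moves the barrier, counted from the minimum at the reactant end of the path, by 1.0 kcal/mol: the two values count as about the same. Turning to the basis set, in electronic energy in the gas phase, the change from B3LYP-D3(BJ)/def2-SVP to B3LYP-D3(BJ)/6-31G(d)//B3LYP-D3(BJ)/def2-SVP moves the barrier, counted from the minimum at the reactant end of the path, by 0.4 kcal/mol: the two values count as about the same. At the next single point, in electronic energy in the gas phase, the change from B3LYP-D3(BJ)/def2-SVP to B3LYP/6-31G(d)//B3LYP-D3(BJ)/def2-SVP raises the barrier, counted from the minimum at the reactant end of the path, by 1.3 kcal/mol. And for the remaining single point, in electronic energy in the gas phase, the change from B3LYP-D3(BJ)/def2-SVP to M06-2X/6-31G(d)//B3LYP-D3(BJ)/def2-SVP raises the barrier, counted from the minimum at the reactant end of the path, by 5.6 kcal/mol. Outside that comparison, ωB97M-V/def2-TZVP, which benchmarks usually find more accurate, gives this step a reaction energy of -10.8 kcal/mol on the same geometries.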